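I start from the step as drawn: `C[Si](C)(C)O[C@H:8]1[CH:9]=[N:7][CH2:3]1>>C[Si](C)(C)O/[CH:8]=[CH:9]/[N:7]=[CH2:3]`. A trimethylsilyloxy group sits on C8, through its oxygen, and C8 also carries one hydrogen. C9 carries one hydrogen and is double-bonded to N7. C3 is a methylene group, joined to N7 and to C8. The drawn reactant has a four-membered ring. As drawn, from left to right, this step is a four-electron ring opening of a 1-azetine.

Now the bonds, one at a time. C8-C3 breaks. C8-C9 rises to a double bond. N7-C3 rises to a double bond. C9-N7 drops to a single bond. The trimethylsilyloxy group stays on C8 throughout. C3 ends up as a methylene end on N7. That settles the drawing, and I move on to the energies.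

The saddle point and the minima on both sides were optimised at B3LYP-D3(BJ)/def2-SVP, in the gas phase. Every other level here is a single point on those optimised structures. How high is the barrier? What is the reaction energy? How far does each number differ from level to level? I take these in turn.

Unless something else is named, an energy here is an electronic energy at B3LYP-D3(BJ)/def2-SVP in the gas phase, and a barrier is counted from the reactant at its lowest located minimum. For the geometry's own level, the calculation gives a barrier in electronic energy above the reactant at its lowest located minimum at B3LYP-D3(BJ)/def2-SVP in the gas phase that comes to 24.6 kcal/mol. The two sides of the step are separated by a reaction energy of -14.0 kcal/mol in electronic energy between the separate, relaxed molecules of the two sides at B3LYP-D3(BJ)/def2-SVP in the gas phase.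

I go through the levels that share this basis set, one functional after another, and leave the other basis set for the end. What comes first? The step has a barrier in electronic energy above the reactant at its lowest located minimum at B3LYP/def2-SVP//B3LYP-D3(BJ)/def2-SVP in the gas phase that comes to 24.4 kcal/mol. Its two sides come with a reaction energy of -16.4 kcal/mol in electronic energy between the separate, relaxed molecules of the two sides at B3LYP/def2-SVP//B3LYP-D3(BJ)/def2-SVP in the gas phase. How far is that from the starting level? In electronic energy in the gas phase, the change from B3LYP-D3(BJ)/def2-SVP to B3LYP/def2-SVP//B3LYP-D3(BJ)/def2-SVP moves the barrier, counted from the reactant at its lowest located minimum, by 0.2 kcal/mol, which counts as about the same.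

Next I find a barrier in electronic energy above the reactant at its lowest located minimum at PBE0-D3(BJ)/def2-SVP//B3LYP-D3(BJ)/def2-SVP in the gas phase that comes to 27.0 kcal/mol. Beside it stands a reaction energy of -9.4 kcal/mol in electronic energy between the separate, relaxed molecules of the two sides at PBE0-D3(BJ)/def2-SVP//B3LYP-D3(BJ)/def2-SVP in the gas phase. What is the shift? In electronic energy in the gas phase, the change from B3LYP-D3(BJ)/def2-SVP to PBE0-D3(BJ)/def2-SVP//B3LYP-D3(BJ)/def2-SVP raises the barrier, counted from the reactant at its lowest located minimum, by 2.4 kcal/mol.

Another single point yields a barrier in electronic energy above the reactant at its lowest located minimum at ωB97X-D/def2-SVP//B3LYP-D3(BJ)/def2-SVP in the gas phase that comes to 29.3 kcal/mol. For the two sides it yields a reaction energy of -8.0 kcal/mol in electronic energy between the separate, relaxed molecules of the two sides at ωB97X-D/def2-SVP//B3LYP-D3(BJ)/def2-SVP in the gas phase. And the shift? In electronic energy in the gas phase, the change from B3LYP-D3(BJ)/def2-SVP to ωB97X-D/def2-SVP//B3LYP-D3(BJ)/def2-SVP raises the barrier, counted from the reactant at its lowest located minimum, by 4.7 kcal/mol.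

One single point remains. The saddle point now comes with a barrier in electronic energy above the reactant at its lowest located minimum at ωB97X-D/6-311+G(d,p)//B3LYP-D3(BJ)/def2-SVP in the gas phase that comes to 28.8 kcal/mol. The two sides come with a reaction energy of -7.6 kcal/mol in electronic energy between the separate, relaxed molecules of the two sides at ωB97X-D/6-311+G(d,p)//B3LYP-D3(BJ)/def2-SVP in the gas phase. I close the list with its shift. In electronic energy in the gas phase, the change from B3LYP-D3(BJ)/def2-SVP to ωB97X-D/6-311+G(d,p)//B3LYP-D3(BJ)/def2-SVP raises the barrier, counted from the reactant at its lowest located minimum, by 4.1 kcal/mol.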